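`N#CC[N:7]=[N+:5]=[N-:6].COC[CH:1]=[C:9](C)C`

Exam question: follow this azide and this alkene along their reaction path, and state where the transition state lies, how high the barrier stands and how far the new bonds have come there.

The ring of atoms in which the bonds change has five members, running C1, N7, N5, N6, C9 and back to C1. The reaction as drawn is `N#CC[N:7]=[N+:5]=[N-:6].COC[CH:1]=[C:9](C)C>>COC[C@H:1]1[N:7](CC#N)[N:5]=[N:6][C:9]1(C)C`. The step drawn here, read from left to right, is a 1,3-dipolar cycloaddition of an azide to an alkene.

On the left stand two molecules. In the azide, N7 carries the cyanomethyl group and is doubly bonded to N5, the central nitrogen, which bears the formal positive charge; N6 is the terminal nitrogen and bears the formal negative charge. In the alkene, C1 carries one hydrogen and the methoxymethyl group, C9 carries two methyl groups, and C1 and C9 share the double bond. On the right stands one molecule with a five-membered ring. There N7 keeps the cyanomethyl group, C1 keeps the methoxymethyl group and C9 keeps both methyl groups.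

Two bonds form: N7-C1 joins the nitrogen that carries the cyanomethyl group to the carbon that carries the methoxymethyl group, and N6-C9 joins the terminal nitrogen to the carbon with the two methyl groups. N7-N5 drops to a single bond, and C1-C9 drops to a single bond. N5-N6 is drawn double on both sides of the arrow.

From here on the account runs in energies and bond orders. Unless something else is named, barriers are counted from the complex of the two partners and given in electronic energy, in the gas phase, at B3LYP-D3(BJ)/def2-SVP. The bond orders are of Wiberg's kind, in the IAO basis and the charges are IAO charges.

The atoms to look at along the path are N7 with C1 and N6 with C9: at 2% of the stretch of the path in which the bonds change, the electronic energy at B3LYP-D3(BJ)/def2-SVP in the gas phase is 12.3 kcal/mol above the complex of the two partners, with N7-C1 at 2.54 Å (bond order 0.06), N6-C9 at 2.59 Å (0.05).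

Where does the transition state lie? The transition state lies at 40% of the stretch of the path in which the bonds change. How long are N7-C1 and N6-C9 at that point? At 40% of the stretch of the path in which the bonds change, the electronic energy at B3LYP-D3(BJ)/def2-SVP in the gas phase is 19.8 kcal/mol above the complex of the two partners, with N7-C1 at 2.21 Å (bond order 0.29), N6-C9 at 2.16 Å (0.33).

How high is the barrier? The calculation gives a barrier of 19.8 kcal/mol in electronic energy above the complex of the two partners at B3LYP-D3(BJ)/def2-SVP in the gas phase. Beside it stands a barrier of 24.1 kcal/mol in electronic energy above the complex of the two partners at ωB97M-V/def2-TZVP//B3LYP-D3(BJ)/def2-SVP in the gas phase.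

How far have the two forming bonds come at the transition state? At the transition state the two forming bonds stand, on average, at 32% of their change in bond order; under 40% counts as early and over 60% as late, so it is early; the per cent of the stretch measures something else, the place on the way. The path has a single stage.

Then the same atoms once more, N7, C1, N6 and C9: at 95% of the stretch of the path in which the bonds change, the electronic energy at B3LYP-D3(BJ)/def2-SVP in the gas phase is 11.7 kcal/mol below the complex of the two partners, with N7-C1 at 1.64 Å (bond order 0.87), N6-C9 at 1.59 Å (0.90).

The point at 95% of that stretch is not the path's end: its energy stands 11.5 kcal/mol above the minimum at the product end of the path. The step has a reaction energy that comes to -23.2 kcal/mol in electronic energy between the minima at the two ends of the path at B3LYP-D3(BJ)/def2-SVP in the gas phase.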